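Notes to self, starting at the reactant end of the path, where the two partners stand as drawn: `C/N=[N+](\C)[N-]C(=O)OC` and `C=CC(=O)OC`. The whole step, with labels on the reacting atoms, is `COC(=O)[N-:8]/[N+:2](C)=[N:7]/C.COC(=O)[CH:5]=[CH2:1]>>COC(=O)[N:8]1[N:2](C)[N:7](C)[CH2:1][C@@H:5]1C(=O)OC`. As drawn, from left to right, this step is a 1,3-dipolar cycloaddition of an azimine to an alkene.

Read the first partner along its chain of three nitrogens. N7 is one end of the chain: it carries a methyl group and is double-bonded to N2. N2 is the middle atom, with the second methyl group and the formal plus charge. N8 is the other end, with the formal minus charge and the methoxycarbonyl group. The second partner is an alkene with one substituent: C5 bears the ester group, and C1 is the methylene end.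

Now the right-hand side. Two bonds form, N7-C1 and N8-C5, so N7 ends up on the methylene carbon and N8 on the carbon with the ester group. N7-N2 drops to a single bond, and C1-C5 drops to a single bond. The product as drawn is a five-membered ring of three nitrogens and two carbons, and both formal charges are gone. Its drawing defines one stereocentre at carbon, the ring carbon with the ester group. The transition state on this path is exo, with the carbonyl of the ester group on C5 s-cis to the C1-C5 double bond.

Open questions for this step. Where along the path does the transition state lie? How high is it? Do the two new bonds change together or one after the other? And what is the reaction energy?

Conventions, for when I reread this: unless something else is named, an energy here is an electronic energy at B3LYP-D3(BJ)/def2-SVP in the gas phase, and a barrier is counted from the complex of the two partners. Also, bond orders are Wiberg bond orders in the IAO basis and charges are IAO charges.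

On to the path. The thing to look at in the molecule is the pair of gaps between the chain ends and the alkene carbons, N7-C1 and N8-C5, each with its bond order, alongside the energy. 2% into the stretch of the path in which the bonds change, the electronic energy at B3LYP-D3(BJ)/def2-SVP in the gas phase stands at 8.9 kcal/mol above the complex of the two partners; N7-C1 is 2.64 Å long (bond order 0.06), N8-C5 is 2.72 Å long (0.04).

Next stop is the top of the climb. The transition state lies at 50% of the stretch of the path in which the bonds change, and judged by how far the bond changes have come, the transition state is early. The climb to that saddle point comes out as a barrier in electronic energy above the complex of the two partners at B3LYP-D3(BJ)/def2-SVP in the gas phase that comes to 16.8 kcal/mol. Right beside it stands a barrier in electronic energy above the complex of the two partners at ωB97M-V/def2-TZVP//B3LYP-D3(BJ)/def2-SVP in the gas phase that comes to 21.0 kcal/mol.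

Then the timing of the two new bonds, each taken on its own. N7-C1 is half changed at 51% of the stretch of the path in which the bonds change, and N8-C5 is half changed at 68% of that stretch. As for the energy profile as a whole, the path runs in one stage.

Past the saddle point, keep watching the same two gaps and their bond orders, and set them beside the values noted at the start of the stretch. 75% into the stretch of the path in which the bonds change, the electronic energy at B3LYP-D3(BJ)/def2-SVP in the gas phase stands at 6.4 kcal/mol above the complex of the two partners; N7-C1 is 1.57 Å long (bond order 0.88), N8-C5 is 1.99 Å long (0.58). At 75% of that stretch the path is not yet at its end: the energy there lies 30.0 kcal/mol above the minimum at the product end of the path. For the step as drawn, the calculation has a reaction energy of -23.6 kcal/mol in electronic energy between the minima at the two ends of the path at B3LYP-D3(BJ)/def2-SVP in the gas phase.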